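Look at the board with me and read the reaction as drawn: `FC(F)(F)c1cccc([N:1]=[N+:9]=[N-:7])c1.N#C[C:5](C#N)=[CH2:3]>>N#C[C:5]1(C#N)[N:7]=[N:9][N:1](c2cccc(C(F)(F)F)c2)[CH2:3]1`.

The forecaster reasoned from the two cyano groups on C5: they should pull electron density out of the double bond. The step drawn here, read from left to right, is a 1,3-dipolar cycloaddition of an azide to an alkene. Partner A is `[N-:7]=[N+:9]=[N:1]c1cccc(C(F)(F)F)c1`, which bears N1, N7 and N9, and partner B is `[CH2:3]=[C:5](C#N)C#N`, which bears C3 and C5.

Now read the structures for yourself. In partner A, N1 carries the aryl ring, and the trifluoromethyl group stands meta to it on that ring. N9 is the central nitrogen of the azide and N7 is the terminal one. In partner B, C3 is the methylene end of the double bond and C5 is the carbon with both cyano groups. Two bonds form, N1-C3 and N7-C5. The product on the right holds a ring of five atoms.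

What should the cyano groups do to the methylene end? The forecaster reasoned that C3 would be the place where a nucleophile adds. It argued that negative charge pushed onto C5 would spread into both cyano groups. And what of the azide? The forecaster judged partner A to be the electron-rich side. It expected N1-C3 to be the shorter contact at the saddle point. It pictured N7-C5 as an approach to a cyano-flanked carbon that would tighten only past the saddle point. How high should the climb be? The forecaster reasoned that a small orbital gap would keep the barrier down. It concluded that the ring closure should release energy and that the transition state should be early, with long forming bonds.

Now you open the calculation, and you start with the geometry, since you can picture that most easily. The optimised saddle point has an N1-C3 distance of 1.93 Å at the transition state. The forecast of 2.05 Å for N1-C3 turned out 0.12 Å too long, which counts as a hit. The other forming bond comes in with an N7-C5 distance of 2.37 Å. The forecast of 2.50 Å for N7-C5 turned out 0.13 Å too long, which counts as a hit. For scale, the ring of the product has an N1-C3 distance of 1.46 Å at the product end of the path and an N7-C5 distance of 1.54 Å.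

Next, the frontier orbitals of the two molecules. Which pairing lies closer? The gap from the HOMO of partner B to the LUMO of partner A at B3LYP-D3(BJ)/def2-SVP, 7.0 eV, is larger than the gap from the HOMO of partner A to the LUMO of partner B at B3LYP-D3(BJ)/def2-SVP, 3.8 eV.

How high is the climb? Energies are given in electronic energy at B3LYP-D3(BJ)/def2-TZVP//B3LYP-D3(BJ)/def2-SVP in the gas phase and a barrier is counted from the separated molecules, unless something else is named. The climb comes out as a 15.3 kcal/mol barrier in electronic energy above the separated molecules at B3LYP-D3(BJ)/def2-TZVP//B3LYP-D3(BJ)/def2-SVP in the gas phase. The blind forecast of 13.0 kcal/mol for the barrier in electronic energy above the separated molecules at B3LYP-D3(BJ)/def2-TZVP//B3LYP-D3(BJ)/def2-SVP in the gas phase turned out 2.3 kcal/mol too low.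

And the far end of the path? The step comes out with a -10.4 kcal/mol reaction energy in electronic energy between the separate, relaxed molecules of the two sides at B3LYP-D3(BJ)/def2-TZVP//B3LYP-D3(BJ)/def2-SVP in the gas phase. The path has a single stage.

That leaves one question for you: where on this path does the saddle point lie? To answer it you need a measure of bonding. Charges are IAO charges and bond orders are Wiberg bond orders in the IAO basis, at B3LYP-D3(BJ)/def2-SVP. The saddle point carries a bond order of 0.46 for N1-C3 at the transition state and a bond order of 0.24 for N7-C5. It also carries a bond order of 1.38 for C3-C5 and a bond order of 2.20 for N7-N9. What does that come to on the scale from reactants to product? N1-C3 has made 48% of its change in bond order, and N7-C5 has made 27% of its change in bond order. The two forming bonds have made 37% of their change in bond order on average. The calculation assigns the step a synchronicity of 0.72 at the transition state. The blind forecast that the transition state would be early holds: the transition state is early. This step's reaction energy is better taken from ωB97M-V/def2-TZVP, which on the same geometries gives -20.2 kcal/mol.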